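Faced with `COC(=O)C[C:6]#[N+:9][S-:3].C/[CH:5]=[CH:7]/OC(F)(F)F>>COC(=O)C[C:6]1=[N:9][S:3][C@H:7](OC(F)(F)F)[C@H:5]1C`, the forecaster reasoned that the oxygen on C7 would push electron density onto C5, and that the trifluoromethyl group on that oxygen would temper the push.

As drawn, from left to right, this step is a 1,3-dipolar cycloaddition of a nitrile sulfide to an alkene.

Partner A is `COC(=O)C[C:6]#[N+:9][S-:3]`, which bears S3, C6 and N9, and partner B is `C/[CH:5]=[CH:7]/OC(F)(F)F`, which bears C5 and C7. As drawn, C6 carries a methylene with the ester group, and N9 links C6 to S3. C5 bears a methyl group, and C7 bears the trifluoromethoxy group. Two bonds must form, C6-C5 and S3-C7. The product is drawn with a five-membered ring.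

The forecaster reasoned that the electronic match would make the carbon-carbon contact the leading interaction. It reasoned that a large, soft sulfur would form a long final bond. It expected C6-C5 to be more advanced than S3-C7 at the transition state, and it guessed a length for each. The forecaster expected only slight bending of the dipole and slight pyramidalization at the alkene. It concluded that the geometry should sit closer to the reactants and that the transition state should be early.

What would such a structure cost to reach? The forecaster assumed that the dipole would be reactive and would need only limited distortion. It expected the methyl group on C5 and the trifluoromethoxy group on C7 to add some cost, and it expected the fluorinated group to weaken the donor effect. The forecaster weighed these effects and guessed one figure for the barrier.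

What has to be known first? The positions of the two forming bonds at the saddle point come before any energy. The optimised structure has C6-C5 measuring 2.19 Å at the transition state, and the forecast of 2.18 Å for C6-C5 came out 0.01 Å too short, which counts as a hit. At the sulfur end the calculation has S3-C7 measuring 2.82 Å, and the forecast of 2.50 Å for S3-C7 came out 0.32 Å too short. A distance needs a yardstick, and the other end of the path supplies one, with C6-C5 measuring 1.53 Å at the product end of the path and S3-C7 measuring 1.85 Å.

Do distances alone settle how much bond exists at the saddle point? A second measure is worth asking for. Here by bond order is meant the Wiberg bond order in the IAO basis, by charge the IAO charge, at B3LYP-D3(BJ)/def2-SVP. The forming bonds show C6-C5 with a bond order of 0.30 at the transition state and S3-C7 with a bond order of 0.24. The bonds already in place show C6-N9 with a bond order of 2.17 and C5-C7 with a bond order of 1.58. How many stages does the path have? Along the path the bonds change in one stage. How far have the new bonds come? C6-C5 has made 31% of its change in bond order at the transition state, and S3-C7 has made 24% of its change in bond order. On average the two forming bonds stand at 27% of their change in bond order, alongside a synchronicity of 0.87 at the transition state. The blind forecast that the transition state would be early holds: the transition state is early.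

The energies can now be examined, and their terms need stating: what follows is electronic energy at ωB97X-D/def2-TZVP on geometries from B3LYP-D3(BJ)/def2-SVP in the gas phase wherever nothing else is named, with each barrier counted from the separated molecules. Which frontier pairing has the narrower gap? The gap from the HOMO of partner A to the LUMO of partner B at B3LYP-D3(BJ)/def2-SVP, 6.0 eV, is smaller than the gap from the HOMO of partner B to the LUMO of partner A at B3LYP-D3(BJ)/def2-SVP, 6.4 eV.

What does it cost to bend each molecule into its saddle-point shape? The calculation has an electronic distortion energy of partner A of 17.3 kcal/mol at B3LYP-D3(BJ)/def2-SVP in the gas phase. For the other molecule there is an electronic distortion energy of partner B of 8.1 kcal/mol at B3LYP-D3(BJ)/def2-SVP in the gas phase. What do the two distorted molecules return through their contact? The answer is an electronic interaction energy of -22.5 kcal/mol between the two distorted partners at the transition state at B3LYP-D3(BJ)/def2-SVP in the gas phase. The 17.3 kcal/mol of electronic energy to distort partner A, the 8.1 kcal/mol of electronic energy to distort partner B and the electronic interaction energy of -22.5 kcal/mol between them add up to the barrier of 2.9 kcal/mol in electronic energy above the separated molecules at B3LYP-D3(BJ)/def2-SVP in the gas phase.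

What separates the two ends of the step? The calculation has a -50.2 kcal/mol reaction energy in electronic energy between the separate, relaxed molecules of the two sides at ωB97X-D/def2-TZVP//B3LYP-D3(BJ)/def2-SVP in the gas phase.

One quantity is still open, the height that the molecules must clear on the way. The step has to pass a 12.5 kcal/mol barrier in electronic energy above the separated molecules at ωB97X-D/def2-TZVP//B3LYP-D3(BJ)/def2-SVP in the gas phase. The blind forecast of 14.0 kcal/mol for the barrier in electronic energy above the separated molecules at ωB97X-D/def2-TZVP//B3LYP-D3(BJ)/def2-SVP in the gas phase came out 1.5 kcal/mol too high, which counts as a hit.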